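What does the barrier of the step `c1n[cH:6][n:3][n:4][cH:7]1.C1CC1[C:5]#[CH:2]>>c1n[cH:6][c:5](C2CC2)[cH:2][cH:7]1.[N:4]#[N:3]` come to in two kinds of calculation, and what allowance does that leave for a next step of its class? In the six-membered ring of `c1n[cH:6][n:3][n:4][cH:7]1`, C6 bears one hydrogen and is bonded to N3 and to a further ring nitrogen, while C7 bears one hydrogen and is bonded to N4 and to a ring carbon that also bears hydrogen. In `C1CC1[C:5]#[CH:2]`, C5 bears the cyclopropyl group, and C2, at the other end of the triple bond, bears one hydrogen. The step drawn here, read from left to right, is a Diels-Alder reaction of a triazine or pyridazine with an alkyne in which dinitrogen leaves in the same kinetic step. From the saddle point the path followed at this level leads down to the aromatic ring and dinitrogen and passes the bicyclic adduct's geometry without stopping at a minimum. N3 and N4 are bonded to each other and lie between C6 and C7 in the ring. The alkyne carbons bond to those two ring carbons: C7-C2 forms and C6-C5 forms. C7-N4 breaks and N3-C6 breaks, and N3 and N4 leave as dinitrogen. The product `[cH:7]1cn[cH:6][c:5](C2CC2)[cH:2]1` has a new pyridine ring, in which C5 bears the cyclopropyl group and C2, C6 and C7 each bear one hydrogen, with `N#N` beside it. Gas phase, electronic energies, barriers from the separated molecules; the geometries come from B3LYP-D3(BJ)/def2-SVP. This step's barrier reads 27.9 kcal/mol at B3LYP/def2-SVP and 19.9 kcal/mol at B3LYP-D3(BJ)/def2-SVP, a move by -8.0 kcal/mol. In its class 296 steps are computed alike, median move -10.0 kcal/mol; between -11.9 kcal/mol and -8.5 kcal/mol fall eight of ten moves: this step lies over the upper end of that span. The barrier at B3LYP-D3(BJ)/def2-SVP of a next step computed alike is estimated by its barrier at B3LYP/def2-SVP with the class's median added, give or take 1.9 kcal/mol: for eight of ten or more of the counted steps the allowance was enough. If nothing is added, this step's barrier at B3LYP/def2-SVP is 8.0 kcal/mol off the one at B3LYP-D3(BJ)/def2-SVP; adding the median gives 17.9 kcal/mol and leaves 2.0 kcal/mol: outside the allowance. This step is one of the 296 steps counted.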